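`c1ccc([N+:1](=[NH:6])[NH-:8])cc1.[CH2:9]=[CH2:7]`

Start with the ring of five atoms in which the bonds change: N1, N6, C9, C7 and N8. Three of these atoms are nitrogens from `[NH:6]=[N+:1]([NH-:8])c1ccccc1`, and two are carbons from `[CH2:9]=[CH2:7]`. What do you see on the nitrogen side? A chain of three nitrogen atoms, with the phenyl group on the middle one, N1. N1 carries a formal positive charge and a double bond to N6. N8 is joined to N1 by a single bond and carries a formal negative charge. The outer nitrogens, N6 and N8, each hold one hydrogen. And on the carbon side? Two methylene ends, C9 and C7, joined by a double bond.

Now look at the product, `c1ccc([N:1]2[NH:6][CH2:9][CH2:7][NH:8]2)cc1`. The drawn molecule has a saturated ring of five members with a phenyl group on one of its nitrogens, and it carries no formal charges. What must happen to get there? Two new bonds are needed: N6-C9 forms and N8-C7 forms. C9-C7 drops to a single bond, and N6-N1 drops to a single bond as well.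

That leaves two questions for you to carry along the path. Where on the path does the transition state lie? And do N6-C9 and N8-C7 change together or one after the other?

We need two conventions for the walk. What follows is electronic energy at B3LYP-D3(BJ)/def2-SVP in the gas phase wherever nothing else is named, with each barrier counted from the complex of the two partners. Also, by bond order is meant the Wiberg bond order in the IAO basis.

Begin on the climb, and keep your eye on two pairs of atoms: N6 facing C9, and N8 facing C7. 25% into the stretch of the path in which the bonds change, the electronic energy at B3LYP-D3(BJ)/def2-SVP in the gas phase stands at 8.0 kcal/mol above the complex of the two partners; N6-C9 is 2.38 Å long (bond order 0.17), N8-C7 is 2.44 Å long (0.15).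

Now go to the summit. How high is it? Here the calculation gives a barrier of 12.7 kcal/mol in electronic energy above the complex of the two partners at B3LYP-D3(BJ)/def2-SVP in the gas phase. Beside it stands a barrier of 16.4 kcal/mol in electronic energy above the complex of the two partners at ωB97M-V/def2-TZVP//B3LYP-D3(BJ)/def2-SVP in the gas phase.

And where does this summit sit on the path? The transition state lies at 50% of the stretch of the path in which the bonds change, and judged by how far the bond changes have come, the transition state is central.

Go on past the summit toward the product end, and look at the same two pairs of atoms again. 96% into the stretch of the path in which the bonds change, the electronic energy at B3LYP-D3(BJ)/def2-SVP in the gas phase stands at 19.7 kcal/mol below the complex of the two partners; N6-C9 is 1.61 Å long (bond order 0.93), N8-C7 is 1.63 Å long (0.92).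

Your second question is still open, so take each new bond on its own. At what point on the path is each one half changed? N6-C9 is half changed at 56% of the stretch of the path in which the bonds change, and N8-C7 is half changed at 57% of that stretch.

Finally, step back and view the whole path from end to end. The path has a single stage, and along the path N6-C9 and N8-C7 change together.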